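At the reactant end of the path stand two molecules, and the reaction as drawn is `C[C:6](O)=[C:4](C)C.C[CH2:1][CH3:7]>>C[CH:1]=[CH2:7].C[CH:6](O)[CH:4](C)C`. In `C[C:4](C)=[C:6](C)O`, C6 carries a methyl group and the hydroxyl group, C4 carries two methyl groups, and a double bond joins these two carbons. In `C[CH2:1][CH3:7]`, a chain of three carbons, C1 carries a methyl group and is joined to the terminal carbon C7; H1 is bonded to C1 and H7 to C7.

Reading the two sides of the reaction against each other shows what has to happen. H1 passes from C1 to C6, and H7 passes from C7 to C4. Two bonds form, H1-C6 and H7-C4. Two bonds break, C1-H1 and C7-H7. C1-C7 rises to a double bond, and C6-C4 drops to a single bond. The hydroxyl group stays on C6 on both sides, and no bond forms between a carbon of one molecule and a carbon of the other. C1 and C7 are neighbours, as are C6 and C4, so each pair of hydrogens leaves from adjacent atoms and arrives at adjacent atoms. At the transition state the reacting atoms form a ring of six atoms: C1, H1, C6, C4, H7 and C7.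

The structures leave several questions open. Where along the stretch in which the bonds change does the transition state lie? How high is the barrier? Do C1-H1 and C7-H7 change together or one after the other? And how does the product end of the path stand in energy against the reactant end?

For all that comes next, the level is B3LYP-D3(BJ)/def2-SVP in the gas phase and the energies are given in electronic energy, unless something else is named; a barrier is counted from the complex of the two partners. By bond order is meant the Wiberg bond order in the IAO basis.

Following the path from the reactant end, the place to stop is the transition state. The transition state lies at 40% of the stretch of the path in which the bonds change. The four bonds to H1 and H7 are the ones to read in that structure: at 40% of the stretch of the path in which the bonds change the electronic energy at B3LYP-D3(BJ)/def2-SVP in the gas phase is 56.0 kcal/mol above the complex of the two partners, with H1-C6 at 1.31 Å (bond order 0.52), H7-C4 at 1.43 Å (0.41), C1-H1 at 1.43 Å (0.41), C7-H7 at 1.33 Å (0.53). Judged by how far the bond changes have come, the transition state is central. In the calculation, the climb to this saddle point comes out as a barrier of 56.0 kcal/mol in electronic energy above the complex of the two partners at B3LYP-D3(BJ)/def2-SVP in the gas phase. Beside it stands a barrier of 62.3 kcal/mol in electronic energy above the complex of the two partners at ωB97M-V/def2-TZVP//B3LYP-D3(BJ)/def2-SVP in the gas phase.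

The two bonds that break on the chain come next. Along the path C1-H1 and C7-H7 change together. The path has a single stage.

Past the saddle point, the same four bonds remain the thing to look at. At 74% of the stretch of the path in which the bonds change the electronic energy at B3LYP-D3(BJ)/def2-SVP in the gas phase is 35.3 kcal/mol above the complex of the two partners, with H1-C6 at 1.09 Å (bond order 0.86), H7-C4 at 1.09 Å (0.85), C1-H1 at 1.79 Å (0.07), C7-H7 at 1.79 Å (0.08). The point at 74% of that stretch is not the path's end: its energy stands 26.4 kcal/mol above the minimum at the product end of the path. The calculation gives a reaction energy in electronic energy between the minima at the two ends of the path at B3LYP-D3(BJ)/def2-SVP in the gas phase that comes to 8.9 kcal/mol.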